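`CC(C)(C)[N+:1](=[CH2:7])[O-:5].c1coc([C:4]#[CH:2])n1`

On the nitrone side of the drawing, N1 carries a tert-butyl group and bears the formal positive charge. Its two other neighbours are O5, the formally negative oxygen, and the methylene carbon C7, which carries two hydrogens. On the alkyne side, C2 is the terminal carbon and carries hydrogen, while C4 carries an oxazole ring, joined through the ring carbon that lies between the ring oxygen and the ring nitrogen. The reaction as drawn is `CC(C)(C)[N+:1](=[CH2:7])[O-:5].c1coc([C:4]#[CH:2])n1>>CC(C)(C)[N:1]1[CH2:7][C:4](c2ncco2)=[CH:2][O:5]1`.

As drawn, from left to right, this step is a 1,3-dipolar cycloaddition of a nitrone to an alkyne.

Two bonds form: C7-C4 joins the methylene carbon to the alkyne carbon that bears the oxazole ring, and O5-C2 joins the oxygen to the terminal alkyne carbon. C7-N1 drops to a single bond, and C4-C2 drops to a double bond. N1-O5 is drawn as a single bond on both sides. The product as drawn contains a new five-membered ring. The nitrone brings three of its atoms, C7, N1 and O5, and the alkyne brings two, C4 and C2. The oxazole ring stays on C4, and N1 keeps its tert-butyl group. What stays open lies in the energies and along the path.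

Unless the sentence names something else, read every energy as electronic energy at B3LYP-D3(BJ)/def2-SVP in the gas phase and every barrier as measured from the complex of the two partners. Bond orders are Wiberg bond orders in the IAO basis.

The pairs of atoms to watch along the path are C7 with C4 and O5 with C2. In the calculation, once 25% of the stretch of the path in which the bonds change lies behind, the electronic energy at B3LYP-D3(BJ)/def2-SVP in the gas phase has come to 9.8 kcal/mol above the complex of the two partners; C7-C4 measures 2.44 Å (bond order 0.14), O5-C2 measures 2.25 Å (0.17).

Where does the transition state lie? 43% of the stretch of the path in which the bonds change lies before the transition state. How far have the two forming bonds changed at that saddle point? At the transition state the two forming bonds stand, on average, at 31% of their change in bond order; under 40% counts as early and over 60% as late, so it is early; the per cent of the stretch measures something else, the place on the way. How high does the saddle point stand? The calculation gives a 12.5 kcal/mol barrier above the complex of the two partners, in electronic energy at B3LYP-D3(BJ)/def2-SVP in the gas phase. Beside it stands a 14.9 kcal/mol barrier above the complex of the two partners, in electronic energy at ωB97M-V/def2-TZVP//B3LYP-D3(BJ)/def2-SVP in the gas phase. The path has a single stage.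

Past the saddle point, the atoms to look at are again C7, C4, O5 and C2. On this side of the path, once 74% of the stretch of the path in which the bonds change lies behind, the electronic energy at B3LYP-D3(BJ)/def2-SVP in the gas phase has come to 5.8 kcal/mol below the complex of the two partners; C7-C4 measures 1.79 Å (bond order 0.78), O5-C2 measures 1.72 Å (0.78).

The path goes on beyond the point at 74% of that stretch: the energy there is still 40.8 kcal/mol above the minimum at the product end of the path. The step comes out with a -46.6 kcal/mol reaction energy between the minima at the two ends of the path, in electronic energy at B3LYP-D3(BJ)/def2-SVP in the gas phase.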